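`N#CN=[C:7]=[N:6]C#N.[O:2]=[CH:8][OH:5]`

N6-H5 and C7-O2 have to form and O5-H5 has to break in `N#CN=[C:7]=[N:6]C#N.[O:2]=[CH:8][OH:5]>>N#C/N=[C:7](/[NH:6]C#N)[O:2][CH:8]=[O:5]`. I read the left side. H5 sits on O5 of the acid. O2 is the doubly bonded oxygen on C8. C7 stands between two nitrogens, and N6 is one of them. So H5 ends on N6 and O2 ends on C7. Now the right side. C8-O5 rises to a double bond. O2-C8 drops to a single bond. N6-C7 drops to a single bond. The step drawn here, read from left to right, is an addition of a carboxylic acid to a carbodiimide over a ring of six, giving the O-acylisourea.

I fix the geometry next. The saddle point and the minima on both sides were optimised at B3LYP-D3(BJ)/def2-SVP, in the gas phase. Every other level is a single point on those geometries. Two questions stay open. How high is the saddle point above the complex? How far does that height differ from level to level? I settle the convention before I touch a number. Energies are given in electronic energy at B3LYP-D3(BJ)/def2-SVP in the gas phase and a barrier is counted from the complex of the two partners, unless something else is named.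

I take the shifts first, one functional after another, one basis set after another. Going from B3LYP-D3(BJ)/def2-SVP to M06-2X/6-31G(d)//B3LYP-D3(BJ)/def2-SVP, in electronic energy in the gas phase, moves the barrier, counted from the complex of the two partners, by 0.0 kcal/mol: the two values count as about the same. I keep that functional and change the basis set. Going from B3LYP-D3(BJ)/def2-SVP to M06-2X/def2-TZVP//B3LYP-D3(BJ)/def2-SVP, in electronic energy in the gas phase, raises the barrier, counted from the complex of the two partners, by 2.1 kcal/mol. Now I change the functional and return to the basis set of the geometry's own level. Going from B3LYP-D3(BJ)/def2-SVP to PBE0-D3(BJ)/def2-SVP//B3LYP-D3(BJ)/def2-SVP, in electronic energy in the gas phase, lowers the barrier, counted from the complex of the two partners, by 1.9 kcal/mol. One functional remains, with two basis sets. Going from B3LYP-D3(BJ)/def2-SVP to ωB97X-D/6-311+G(d,p)//B3LYP-D3(BJ)/def2-SVP, in electronic energy in the gas phase, raises the barrier, counted from the complex of the two partners, by 2.0 kcal/mol. I move to its second basis set. Going from B3LYP-D3(BJ)/def2-SVP to ωB97X-D/def2-TZVP//B3LYP-D3(BJ)/def2-SVP, in electronic energy in the gas phase, raises the barrier, counted from the complex of the two partners, by 1.8 kcal/mol.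

Now the heights themselves, in the same order of levels. How high is the saddle point at each one? The barrier in electronic energy above the complex of the two partners in the gas phase, always with the saddle point and the minima on both sides as optimised at B3LYP-D3(BJ)/def2-SVP, comes to 8.1 kcal/mol at B3LYP-D3(BJ)/def2-SVP, 8.1 kcal/mol at M06-2X/6-31G(d), 10.2 kcal/mol at M06-2X/def2-TZVP, 6.2 kcal/mol at PBE0-D3(BJ)/def2-SVP, 10.1 kcal/mol at ωB97X-D/6-311+G(d,p) and 9.9 kcal/mol at ωB97X-D/def2-TZVP.

That leaves the two ends of the path. Where does the product minimum lie against the starting complex? I begin at the geometry's own level, with a reaction energy of -16.1 kcal/mol between the minima at the two ends of the path, in electronic energy at B3LYP-D3(BJ)/def2-SVP in the gas phase. The next two single points give a reaction energy of -22.7 kcal/mol between the minima at the two ends of the path, in electronic energy at M06-2X/6-31G(d)//B3LYP-D3(BJ)/def2-SVP in the gas phase and a reaction energy of -18.4 kcal/mol between the minima at the two ends of the path, in electronic energy at M06-2X/def2-TZVP//B3LYP-D3(BJ)/def2-SVP in the gas phase. The third one gives a reaction energy of -20.2 kcal/mol between the minima at the two ends of the path, in electronic energy at PBE0-D3(BJ)/def2-SVP//B3LYP-D3(BJ)/def2-SVP in the gas phase. The last two give a reaction energy of -17.7 kcal/mol between the minima at the two ends of the path, in electronic energy at ωB97X-D/6-311+G(d,p)//B3LYP-D3(BJ)/def2-SVP in the gas phase and a reaction energy of -18.5 kcal/mol between the minima at the two ends of the path, in electronic energy at ωB97X-D/def2-TZVP//B3LYP-D3(BJ)/def2-SVP in the gas phase.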